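`COc1ccccc1[S@@:1]([CH2:5][CH:8]=[CH2:7])=[O:6]`

Start with what sits on sulfur. As drawn, S1 carries three things: the oxygen O6, doubly bonded; a benzene ring with a methoxy group on the ring carbon next to the one bonded to S1; and the methylene carbon C5, which opens an allyl chain. C5 bears two hydrogens and is bonded to the methine carbon C8, and C8 is doubly bonded to the terminal methylene carbon C7. S1 is a stereocentre, drawn with a defined configuration. The step as drawn is `COc1ccccc1[S@@:1]([CH2:5][CH:8]=[CH2:7])=[O:6]>>COc1ccccc1[S:1][O:6][CH2:7][CH:8]=[CH2:5]`. The step drawn here, read from left to right, is a [2,3]-sigmatropic rearrangement of an allylic sulfoxide or selenoxide (the Mislow-Evans type).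

The reacting atoms are S1, O6, C7, C8 and C5. At the saddle point they form a ring of five atoms. C7-O6 forms, which joins the oxygen to the terminal carbon of the allyl chain. C5-S1 breaks, which frees the other end of that chain from sulfur. Within the chain, C8-C5 rises to a double bond and C7-C8 drops to a single bond. S1-O6 drops to a single bond in the same step. The bond from S1 to the benzene ring stays in place, and the ring and its methoxy group stay as drawn.

The product is a sulfenate ester: S1 now bears the aryl ring and O6 alone and is drawn with no stereocentre, O6 bears S1 and C7, and C5 is the new terminal methylene carbon. Both barriers are electronic energies in the gas phase, counted from the reactant at its lowest located minimum, on geometries from B3LYP-D3(BJ)/def2-SVP. 12.4 kcal/mol at B3LYP-D3(BJ)/def2-SVP, 18.3 kcal/mol at B3LYP-D3(BJ)/def2-TZVP: this step's barrier moves by +5.9 kcal/mol between the two. Over 99 steps of the class, computed alike, that change has a median of +5.9 kcal/mol; its middle eight tenths run from +2.4 kcal/mol to +7.2 kcal/mol: this step lies inside that span. For a next step of this class computed alike: add the class's median to the barrier at B3LYP-D3(BJ)/def2-SVP and allow for 3.5 kcal/mol: in eight of ten or more of these steps the sum lay that near the barrier at B3LYP-D3(BJ)/def2-TZVP. For this step the sum is 18.3 kcal/mol and the barrier at B3LYP-D3(BJ)/def2-TZVP 18.3 kcal/mol: 0.0 kcal/mol apart, within the allowance; with nothing added the two barriers lie 5.9 kcal/mol apart; this step is itself among the 99 steps counted.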